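Take the reaction as drawn, `[c:8]1c(c(cc(c1-c1cc2c(c(n(C)nc2)=O)cc1)C)F)N(C(NCCC(C)(C)C)=O)C[CH:1]=[CH2:7]>>C(C)(CCNC(=O)N1c2[c:8](c(-c3cc4c(cc3)c(n(C)nc4)=O)c(C)cc2F)[C@H:1](C1)[CH2:7])(C)C`, and look at what surrounds the reacting atoms. C8 is a ring carbon that carries the radical. On one side it has the ring carbon bearing the nitrogen, and on the other the ring carbon bearing the bicyclic aryl group. That nitrogen carries a urea carbonyl group and the allyl group, whose inner alkene carbon is C1 and whose terminal methylene is C7. Which bonds change? C1-C8 forms, and C7-C1 falls to a single bond. In the product the radical sits on C7.

The drawing shows an attack of an aryl radical on an allyl group that closes a five-membered ring.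

What would you expect from the structures? The forecaster reasoned that an aryl radical was among the most reactive carbon radicals. It expected a strongly exothermic closure, so the transition state should be early, with a long forming bond. The forecaster judged that the biaryl group should have a small effect on the barrier. It argued that freezing the allyl arm would cost some entropy, so the free energy barrier should lie slightly above the electronic one.

How long is the forming bond? The optimised structure shows C1-C8 measuring 2.32 Å at the saddle and a C7-C1 distance of 1.35 Å in the transition structure. The guess of 2.29 Å for C1-C8 turned out 0.03 Å too short. For the alkene bond, set beside this a C7-C1 distance of 1.33 Å at the reactant end of the path. The other side of the step has a C1-C8 length of 1.53 Å in the path's last minimum and a C7-C1 distance of 1.48 Å at the end of the path.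

Now the energies: barriers start from the minimum on the reactant side, as gas-phase free energy (1 atm, 298 K, low modes treated after Grimme). The neural network potential OrbMol v2 gave energies and geometries.

How high is the climb? The closure has a barrier that comes to 2.8 kcal/mol. The blind forecast of 7.0 kcal/mol for the barrier lay 4.2 kcal/mol too high. And where does the product lie? Here you have a reaction energy of -32.9 kcal/mol from start to end of the path. The path was traced from a single initial conformer. The potential mimics ωB97M-V in def2-TZVPD.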